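`C[c:3]1[cH:5]cc[nH:4]1`

Bonds to make and break, that is where I start. C3-H5 forms. C5-H5 breaks. That is the whole list of bonds as drawn: one hydrogen leaves one ring carbon and lands on the neighbouring one.

I read the reactant, `C[c:3]1[cH:5]cc[nH:4]1`. It is a five-membered ring with one nitrogen. C3 carries the methyl group and sits between N4 and C5. C5 carries H5. Now the product, `C[C@H:3]1[C-:5]=C[CH+][NH:4]1`. C3 holds the methyl group, the former H5, N4 and C5, four single bonds. C5 is left with no hydrogen and a formal negative charge. The carbon on the other side of N4 is drawn with a formal positive charge. I commit to this: a shift of H5 between adjacent atoms.

What does the saddle point look like? H5 is passing from C5 to C3, and these three atoms form a ring there. N4 stands outside that ring.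

The saddle point and the minima on both sides were optimised at B3LYP-D3(BJ)/def2-SVP. Every other level enters as a single point on those geometries. I fix the convention now: unless something else is named, an energy here is an electronic energy at B3LYP-D3(BJ)/def2-SVP in the gas phase, and a barrier is counted from the minimum at the reactant end of the path.

How high is the barrier at the geometry's own level? What do the other two levels make of the same path? I take them one by one. For the hydrogen shift the calculation finds a barrier of 76.4 kcal/mol in electronic energy above the minimum at the reactant end of the path at B3LYP-D3(BJ)/def2-SVP in the gas phase. Next level in line, and I get a barrier of 75.0 kcal/mol in electronic energy above the minimum at the reactant end of the path at M06-2X/def2-TZVP//B3LYP-D3(BJ)/def2-SVP in the gas phase. The third level yields a barrier of 72.8 kcal/mol in electronic energy above the minimum at the reactant end of the path at ωB97M-V/def2-TZVP//B3LYP-D3(BJ)/def2-SVP in the gas phase.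

Now the reaction energies, same order. How far above the reactant does the product lie? The geometry's own level has a reaction energy in electronic energy between the minima at the two ends of the path at B3LYP-D3(BJ)/def2-SVP in the gas phase that comes to 68.2 kcal/mol. Then comes a reaction energy in electronic energy between the minima at the two ends of the path at M06-2X/def2-TZVP//B3LYP-D3(BJ)/def2-SVP in the gas phase that comes to 68.1 kcal/mol. The third entry is a reaction energy in electronic energy between the minima at the two ends of the path at ωB97M-V/def2-TZVP//B3LYP-D3(BJ)/def2-SVP in the gas phase that comes to 65.0 kcal/mol.

What remains is each shift against the geometry's own level. In electronic energy in the gas phase, the change from B3LYP-D3(BJ)/def2-SVP to M06-2X/def2-TZVP//B3LYP-D3(BJ)/def2-SVP lowers the barrier, counted from the minimum at the reactant end of the path, by 1.4 kcal/mol. In electronic energy in the gas phase, the change from B3LYP-D3(BJ)/def2-SVP to ωB97M-V/def2-TZVP//B3LYP-D3(BJ)/def2-SVP lowers the barrier, counted from the minimum at the reactant end of the path, by 3.7 kcal/mol.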